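The reactant is a ketone whose carbonyl carbon bears an ethyl group on one side and, on the other, a carbon carrying two hydroxyl groups and a methoxy group. The whole step is `CC[C:1](=O)[C:4]([OH:8])([OH:2])[O:3]C>>[H]/[O+:8]=[C-:4]\[OH:2].CC[C:1](=O)[O:3]C`. The products as drawn are a methyl ester and a dihydroxy carbene fragment. One bond forms, C1-O3, and two bonds break, C4-C1 and C4-O3. In the calculation the product end of the path is one complex in which the product molecules lie side by side.

In the order reactant end of the path, transition state, product end, the bonds that change have these Wiberg orders (IAO basis, at B3LYP-D3(BJ)/def2-SVP): C1-O3 0.04, 0.75, 1.07; C4-C1 0.87, 0.58, 0.01; C4-O3 0.92, 0.16, 0.01; C4-O8 1.01, 1.33, 1.36; C4-O2 0.97, 1.26, 1.28.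

C4-O3 ties the methoxy oxygen to the carbon with the two hydroxyl groups, and C4-C1 ties that same carbon to the ketone carbonyl. With these two and C1-O3 closing a ring of three atoms at the transition state, among the bonds that form or break the one furthest along at the transition state is C4-O3, which breaks, at 83% of its change in bond order; the one least far along is C4-C1, which breaks, at 34%.

Again reactant end, transition state, product end of the path: the labelled atoms' IAO charges, at B3LYP-D3(BJ)/def2-SVP, in e: O8 -0.51, -0.35, -0.37; C4 0.53, 0.39, 0.11; C1 0.35, 0.45, 0.52; O3 -0.41, -0.43, -0.34; O2 -0.54, -0.40, -0.42.

C4 is the carbon that leaves with its two hydroxyl groups, drawn with a formal negative charge in the carbene fragment. By the computed charges, on the way to the transition state C4 has become more negative by 0.14 e: the largest such shift among the labelled atoms. O8 and O2 are the two hydroxyl oxygens on C4; both keep their hydrogen atoms in the drawing, and O8 is drawn with a formal positive charge in the product. For these oxygens, on the way to the transition state O8 and O2 have become more positive by 0.16 e and 0.14 e: the two largest such shifts among the labelled atoms. About half of the shift in charge on the labelled atoms is done by the transition state. All four heavy-atom bonds of C4 are among the changing bonds. The Wiberg orders of an atom's own changing bonds, summed at the reactant end of the path, then at the transition state, then at the product end: C4 (C4-C1, C4-O3, C4-O8 and C4-O2): 3.77, 3.33, 2.66, with a value at the transition state that is neither its lowest nor its highest by as much as 0.10. For the migration of the methoxy group to C1 the calculation finds a 44.9 kcal/mol barrier in electronic energy above the minimum at the reactant end of the path at ωB97M-V/def2-TZVP//B3LYP-D3(BJ)/def2-SVP in the gas phase.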